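Start with the groups in `CC(C)/[CH:2]=[S+:4]/[O-:9].CC/[CH:8]=[CH:7]\C>>CC[C@H:8]1[O:9][S:4][C@@H:2](C(C)C)[C@H:7]1C`. On the left, C2 carries an isopropyl group and a hydrogen, and it is double-bonded to S4, which bears a positive formal charge and holds O9 with its negative formal charge. In the second molecule, an ethyl group sits on C8 and a methyl group on C7, and these two carbons share a double bond.

Now look at the right-hand side. What has to change? C2-C7 forms and O9-C8 forms. C2-S4 drops to a single bond, and C7-C8 drops to a single bond as well. The product is a ring of five atoms: C8, O9, S4, C2 and C7.

The step drawn here, read from left to right, is a 1,3-dipolar cycloaddition of a sulfine (a thiocarbonyl oxide) to an alkene.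

How high is the barrier? And does it stay one number once you change where you count from, or how you compute the energy? Let's take these in turn.

What follows is electronic energy at ωB97M-V/def2-TZVP on geometries from B3LYP-D3(BJ)/def2-SVP in the gas phase wherever nothing else is named, with each barrier counted from the separated molecules. For this saddle point, the calculation finds an 18.6 kcal/mol barrier in electronic energy above the separated molecules at ωB97M-V/def2-TZVP//B3LYP-D3(BJ)/def2-SVP in the gas phase.

But where does your count begin? The two partners also form a complex, and that minimum is a starting point of its own. From there, you get a 21.5 kcal/mol barrier in electronic energy above the complex of the two partners at ωB97M-V/def2-TZVP//B3LYP-D3(BJ)/def2-SVP in the gas phase. How far apart do the two zeros lie at the level of the geometries? Counted from the complex of the two partners the barrier in electronic energy at B3LYP-D3(BJ)/def2-SVP in the gas phase is 6.3 kcal/mol higher than counted from the separated molecules. Keep basis-set superposition in mind: with a double-zeta basis, partners that sit close use each other's basis functions, so the complex and the saddle point both come out a few kcal/mol too low relative to the separated molecules.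

Now return to the separated molecules and leave every geometry untouched. What changes if you change only the method for the energy? Here are the values side by side: on the geometries optimised at B3LYP-D3(BJ)/def2-SVP, the saddle point's and those of the minima on both sides, the barrier in electronic energy above the separated molecules in the gas phase comes to 7.4 kcal/mol at B3LYP-D3(BJ)/def2-SVP, 11.9 kcal/mol at M06-2X/6-311+G(d,p), 10.3 kcal/mol at M06-2X/6-31G(d), 18.1 kcal/mol at M06-2X/def2-TZVP and 18.6 kcal/mol at ωB97M-V/def2-TZVP.

Next, compare three of these with the level of the geometries. In the first case, going from B3LYP-D3(BJ)/def2-SVP to M06-2X/6-31G(d)//B3LYP-D3(BJ)/def2-SVP, in electronic energy in the gas phase, raises the barrier, counted from the separated molecules, by 2.9 kcal/mol. In the second, going from B3LYP-D3(BJ)/def2-SVP to M06-2X/6-311+G(d,p)//B3LYP-D3(BJ)/def2-SVP, in electronic energy in the gas phase, raises the barrier, counted from the separated molecules, by 4.5 kcal/mol. In the third, going from B3LYP-D3(BJ)/def2-SVP to M06-2X/def2-TZVP//B3LYP-D3(BJ)/def2-SVP, in electronic energy in the gas phase, raises the barrier, counted from the separated molecules, by 10.7 kcal/mol.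

And where does the step lead? You get a reaction energy of -33.6 kcal/mol in electronic energy between the minima at the two ends of the path at B3LYP-D3(BJ)/def2-SVP in the gas phase. You also get a reaction energy of -28.9 kcal/mol in electronic energy between the minima at the two ends of the path at ωB97M-V/def2-TZVP//B3LYP-D3(BJ)/def2-SVP in the gas phase.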